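On the left of `C/[CH:8]=[N+:6](/C)[O-:7].COC(C[C:9]#[CH:1])OC>>COC(C[C:9]1=[CH:1][C@H:8](C)[N:6](C)[O:7]1)OC` stand two molecules, and I read the groups around their reacting atoms. In the charged partner, C8 carries a methyl group and one hydrogen, and it is double-bonded to N6. N6 carries a methyl group and O7, with the positive charge on N6 and the negative charge on O7. In the other partner, C1 is the alkyne end with its hydrogen, and C9 carries a methylene group leading to a carbon with two methoxy groups. Two bonds form, C8-C1 and O7-C9. C8-N6 drops to a single bond, and the triple bond C1-C9 drops to a double bond. In the product, C9, C1, C8, N6 and O7 make a ring of five atoms, with the methyl group on C8 and the methylene chain on C9.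

The step drawn here, read from left to right, is a 1,3-dipolar cycloaddition of a nitrone to an alkyne.

How high is the barrier of this step? And when somebody quotes that barrier, where does the count start, and with which method? Unless something else is named, barriers are counted from the separated molecules and given in electronic energy, in the gas phase, at ωB97M-V/def2-TZVP//B3LYP-D3(BJ)/def2-SVP. For this saddle point the calculation gives a barrier of 12.2 kcal/mol above the separated molecules, in electronic energy at ωB97M-V/def2-TZVP//B3LYP-D3(BJ)/def2-SVP in the gas phase.

The two partners also meet in a complex at the reactant end of the path, and that minimum is a starting point of its own. The climb from there comes out as a barrier of 20.0 kcal/mol above the complex of the two partners, in electronic energy at ωB97M-V/def2-TZVP//B3LYP-D3(BJ)/def2-SVP in the gas phase. How far apart do the two zeros lie with the method used for the structures themselves? Counted from the complex of the two partners the barrier in electronic energy at B3LYP-D3(BJ)/def2-SVP in the gas phase is 11.3 kcal/mol higher than counted from the separated molecules. One caution: in a basis of this size each partner borrows the other's basis functions once the two are close, which lowers the complex and the transition state by a few kcal/mol against the separated molecules (basis-set superposition).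

Now the structures stay put and only the method changes: how does the barrier read then? Level after level on the same structures (the saddle point and the minima on both sides, from B3LYP-D3(BJ)/def2-SVP), the barrier in electronic energy above the separated molecules in the gas phase reads 5.5 kcal/mol at B3LYP-D3(BJ)/def2-SVP, 5.1 kcal/mol at B3LYP-D3(BJ)/6-31G(d), 13.6 kcal/mol at M06-2X/def2-TZVP, 4.6 kcal/mol at PBE0-D3(BJ)/def2-SVP and 12.2 kcal/mol at ωB97M-V/def2-TZVP. The other methods can each be set against the reference in turn. With B3LYP-D3(BJ)/def2-SVP as the reference, B3LYP-D3(BJ)/6-31G(d)//B3LYP-D3(BJ)/def2-SVP moves the barrier, counted from the separated molecules, by no more than 0.4 kcal/mol, in electronic energy in the gas phase: the two values count as about the same. In the same way, with B3LYP-D3(BJ)/def2-SVP as the reference, PBE0-D3(BJ)/def2-SVP//B3LYP-D3(BJ)/def2-SVP moves the barrier, counted from the separated molecules, by no more than 0.9 kcal/mol, in electronic energy in the gas phase: the two values count as about the same. Last in this row, with B3LYP-D3(BJ)/def2-SVP as the reference, M06-2X/def2-TZVP//B3LYP-D3(BJ)/def2-SVP gives a barrier, counted from the separated molecules, that is 8.1 kcal/mol higher, in electronic energy in the gas phase.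

What does a surrounding solvent do to the count? Take the continuum models one by one. At B3LYP-D3(BJ)/def2-SVP, in electronic energy, a conductor-like polarizable continuum model of toluene in place of the gas phase raises the barrier, counted from the separated molecules, by 3.1 kcal/mol, and at B3LYP-D3(BJ)/def2-SVP, in electronic energy, the SMD (solvation model based on density) continuum model of toluene in place of the gas phase raises the barrier, counted from the separated molecules, by 2.9 kcal/mol. Acetonitrile comes next: at B3LYP-D3(BJ)/def2-SVP, in electronic energy, a conductor-like polarizable continuum model of acetonitrile in place of the gas phase raises the barrier, counted from the separated molecules, by 5.6 kcal/mol, and at B3LYP-D3(BJ)/def2-SVP, in electronic energy, the SMD (solvation model based on density) continuum model of acetonitrile in place of the gas phase raises the barrier, counted from the separated molecules, by 4.9 kcal/mol.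

Where does the step lead once the ring has closed? The step has a reaction energy of -43.4 kcal/mol between the minima at the two ends of the path, in electronic energy at ωB97M-V/def2-TZVP//B3LYP-D3(BJ)/def2-SVP in the gas phase. The path has a reaction energy of -40.4 kcal/mol between the minima at the two ends of the path, in electronic energy at B3LYP-D3(BJ)/def2-SVP in the gas phase.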